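`COC(=O)[CH:7]=[N+:6]=[N-:4].CO[C:3]#[CH:1]>>COC(=O)[C@H:7]1[N:6]=[N:4][C:3](OC)=[CH:1]1`

`CC(C)(C)[CH:7]=[N+:6]=[N-:4].CO[C:3]#[CH:1]>>CO[C:3]1=[CH:1][C@H:7](C(C)(C)C)[N:6]=[N:4]1`

As drawn, from left to right, either reaction is a 1,3-dipolar cycloaddition of a diazo compound to an alkyne.

The single change between the two structures is the group on C7: a methoxycarbonyl group in the methoxycarbonyl member, a tert-butyl group in the tert-butyl member. Each diazo compound is a chain of C7, N6 and N4, with a formal positive charge on N6, a formal negative charge on N4 and one hydrogen on C7. The partner is the same molecule in both reactions, methoxyacetylene, a terminal alkyne with a hydrogen on C1 and a methoxy group on C3. In both members two bonds form, C7-C1 and N4-C3, and no bond breaks as drawn. C7-N6 drops to a single bond, and the triple bond C1-C3 becomes a double bond. The changed group sits directly on a reacting atom, C7, which gains a bond to C1. Each product is a five-membered ring of C7, N6, N4, C3 and C1, with one double bond between N6 and N4 and another between C3 and C1. Its ring carbon C7 holds one hydrogen and the varied group, and C3 keeps the methoxy group.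

For either member a barrier is the height above the separated molecules; both media are asked on one set of geometries, optimised in the gas phase; gaps of 1.0 kcal/mol or less are left uncalled; every barrier below is an electronic energy at B3LYP-D3(BJ)/def2-SVP. The methoxycarbonyl member's barrier stands at 15.7 kcal/mol and the tert-butyl member's at 10.8 kcal/mol in the gas phase, a gap of 4.9 kcal/mol with the tert-butyl member as the lower. In a conductor-like polarizable continuum model of acetonitrile, the methoxycarbonyl member has a barrier of 17.5 kcal/mol and the tert-butyl member one of 12.5 kcal/mol: the tert-butyl member has the lower one, by 5.0 kcal/mol. Between the gas phase and the conductor-like model of acetonitrile the two barriers move by +1.8 kcal/mol (the methoxycarbonyl member) and +1.7 kcal/mol (the tert-butyl member); with its sign, as the tert-butyl member's barrier less the methoxycarbonyl member's, the gap reads -4.9 kcal/mol and then -5.0 kcal/mol: a move of 0.1 kcal/mol. For the 326 pairs counted in this class, which 312 reactions make up, the sizes of the moves have these medians: 1.5 kcal/mol for a barrier, 0.6 kcal/mol for a gap; for eight of ten gaps the move is 1.4 kcal/mol or less; of the 225 pairs whose gap is called in the gas phase, the order is kept in the conductor-like model of acetonitrile by 203, turned round by 1 and too close to call for 21; the count holds this pair too. When a further pair of the class is taken up, take the gap in the gas phase as the estimate of the gap in the conductor-like model of acetonitrile, usually to within 1.4 kcal/mol; a single barrier is another matter: its median move, 1.5 kcal/mol, is at least twice the gap's, 0.6 kcal/mol; these numbers leave aside how near the continuum model comes to the truth. Here the gap moves by 0.1 kcal/mol and so lies within the 1.4 kcal/mol that eight of ten keep; and the order stands: the lower barrier is the tert-butyl member's in the gas phase and in the conductor-like model of acetonitrile.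

How often such an estimate holds was counted on some computed cases of the class; for further cases it may hold less often.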